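Question: in the rearrangement `[H]/[O+]=[C-:9]/[C:3](=[CH:7]\[NH2:5])[CH2:6]C>>C[CH2:6][CH:7]([C:3]#[C:9]O)[NH2:5]`, which bonds change, what does the saddle point look like, and how high is the barrier?

Read the structures as drawn. In the reactant `[H]/[O+]=[C-:9]/[C:3](=[CH:7]\[NH2:5])[CH2:6]C`, C3 holds three carbon neighbours: C9, which is drawn with a negative formal charge and is doubly bonded to a positively charged oxygen bearing a hydrogen; C7, to which it is doubly bonded; and C6, the methylene carbon of an ethyl group. C7 carries one hydrogen and the amino nitrogen N5. In the product `C[CH2:6][CH:7]([NH2:5])[C:3]#[C:9]O`, the ethyl group stands on C7, which is now a saturated carbon with the amino group, a hydrogen and the alkyne carbon C3 as its other neighbours. C3 is triply bonded to C9, and C9 bears a hydroxy group. Two bonds are exchanged: C6-C3 breaks and C7-C6 forms. Beside them, C7-C3 drops to a single bond. The three atoms C3, C6 and C7 make up a ring of three at the transition state.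

From the structures, the forecaster reasoned that C9 acts like a carbene carbon whose pull on C3 should set the shift going. It therefore expected the bond of C6 to C3 to be further along at the saddle point than the bond of C6 to C7, and it guessed a longer distance for the forming bond than for the breaking one. On the energy, the forecaster argued that the hydroxy group should stabilise the carbene-like reactant and that an alkyl group should migrate less readily than a hydrogen. The forecaster thought that the amino group on C7 would help. It expected the bridged three-centre arrangement to cost a barrier that is neither small nor extreme.

Now the geometry of the saddle point. The calculation gives 2.02 Å for C7-C6 and 1.92 Å for C6-C3 at the transition state. For the forming bond, the forecast of 2.20 Å for C7-C6 came out 0.18 Å too long. For the breaking bond, the forecast of 2.00 Å for C6-C3 came out 0.08 Å too long, which counts as a hit.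

How far has each bond come? For what follows, by bond order is meant the Wiberg bond order in the IAO basis, by charge the IAO charge, at B3LYP-D3(BJ)/def2-SVP on the data set's geometries. The calculation gives a C7-C6 bond order of 0.44 at the transition state and a C6-C3 bond order of 0.41. In shares of the whole change, C7-C6 stands at 45% of its change in bond order, and C6-C3 stands at 59% of its change in bond order. The blind forecast that C6-C3 would be further along than C7-C6 at the transition state has the numbers leaning in its favour: they put C6-C3 ahead, though not by enough on every measure for a firm call. The bonds around the three-membered ring show a C9-C3 bond order of 2.01 at the transition state and a C7-C3 bond order of 1.21. As to where the saddle point stands between the two sides, on average the two forming and breaking bonds stand at 52% of their change in bond order, and the saddle point is central.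

Only now the energies, and a word on convention: energies are given in electronic energy at B3LYP-D3/TZVP in the gas phase, unless something else is named, and a barrier is counted from the reactant as the data set optimised it on its own. The energies are the RGD1 data set's own, at B3LYP-D3/TZVP; the set assigned the saddle point to this reaction with a trained classifier and reports no path followed from it at a DFT level; bond orders and charges are ours, at B3LYP-D3(BJ)/def2-SVP on the data set's geometries. For the shift of the ethyl group the calculation gives a barrier of 55.4 kcal/mol in electronic energy at B3LYP-D3/TZVP in the gas phase (above the reactant as the data set optimised it on its own). Held against this number, the blind forecast of 30.0 kcal/mol for the barrier in electronic energy at B3LYP-D3/TZVP in the gas phase (above the reactant as the data set optimised it on its own) came out 25.4 kcal/mol too low. Comparing the two sides, the calculation gives a reaction energy of 0.7 kcal/mol in electronic energy at B3LYP-D3/TZVP in the gas phase (between the molecules of the two sides, each as the data set optimised it on its own). For the way back from the hydroxyalkyne, the calculation gives a reverse barrier of 54.8 kcal/mol in electronic energy at B3LYP-D3/TZVP in the gas phase (above the product as the data set optimised it on its own).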